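`[CH2:5]=[S+:1][O-:4].c1ccc(C[C:3]#[CH:8])nc1`

Start with the ring of five atoms in which the bonds change: C5, S1, O4, C8 and C3. Here is the drawing to keep in front of you: `[CH2:5]=[S+:1][O-:4].c1ccc(C[C:3]#[CH:8])nc1>>c1ccc(C[C:3]2=[CH:8][O:4][S:1][CH2:5]2)nc1`. The step drawn here, read from left to right, is a 1,3-dipolar cycloaddition of a sulfine (a thiocarbonyl oxide) to an alkyne.

Now read the left side with me. In the sulfine, S1 stands in the middle of a chain of three atoms. On one side you have C5, a methylene carbon with two hydrogens and a double bond to S1. On the other side you have O4, joined to S1 by a single bond. S1 carries the formal positive charge and O4 the formal negative one. In the alkyne, C3 and C8 share a triple bond. C8 carries one hydrogen, and C3 carries a methylene group that leads on to a pyridine ring.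

Now look at the right side. You find one new ring, and you can walk round it: C3, C8, O4, S1, C5 and back to C3. Two bonds form, C5-C3 and O4-C8. C5-S1 drops to a single bond. C3-C8 is drawn double in the product. C3 keeps its methylene group, and C8 keeps its hydrogen. Notice the direction: the carbon end of the sulfine meets the substituted alkyne carbon, and the oxygen end meets the carbon with the hydrogen.

The drawing takes you this far; from here on you need the calculation. Two conventions hold for what comes. Unless the sentence names something else, read every energy as electronic energy at B3LYP-D3(BJ)/def2-SVP in the gas phase and every barrier as measured from the complex of the two partners. Charges are IAO charges and bond orders are Wiberg bond orders in the IAO basis.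

Keep your eye on C5 and C3, and on O4 and C8. Once 26% of the stretch of the path in which the bonds change lies behind, the electronic energy at B3LYP-D3(BJ)/def2-SVP in the gas phase has come to 17.3 kcal/mol above the complex of the two partners; C5-C3 measures 2.31 Å (bond order 0.22), O4-C8 measures 2.31 Å (0.18).

Where does the transition state lie? The transition state comes at 37% of the stretch of the path in which the bonds change. Is that transition state early or late? Early or late is judged here by the bond orders: on average the two forming bonds have come 32% of their way at the transition state (early under 40%, late over 60%), which makes it early; the place on the way, in per cent of the stretch, is a second measure. And how high is it? You are looking at a barrier that comes to 19.2 kcal/mol above the complex of the two partners, in electronic energy at B3LYP-D3(BJ)/def2-SVP in the gas phase. Beside it stands a barrier that comes to 27.4 kcal/mol above the complex of the two partners, in electronic energy at ωB97M-V/def2-TZVP//B3LYP-D3(BJ)/def2-SVP in the gas phase.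

Turn again to the atom pairs C5 and C3, O4 and C8. Once 99% of the stretch of the path in which the bonds change lies behind, the electronic energy at B3LYP-D3(BJ)/def2-SVP in the gas phase has come to 44.1 kcal/mol below the complex of the two partners; C5-C3 measures 1.54 Å (bond order 0.98), O4-C8 measures 1.48 Å (0.99). From the point at 99% of that stretch the energy has 14.1 kcal/mol yet to fall to the minimum at the product end of the path. The calculation gives a -58.2 kcal/mol reaction energy between the minima at the two ends of the path, in electronic energy at B3LYP-D3(BJ)/def2-SVP in the gas phase. A basis as small as def2-SVP describes oxidised sulfur poorly. On the same geometries the more reliable ωB97M-V/def2-TZVP gives this step a reaction energy of -46.9 kcal/mol.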